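Notes on this step, for later. What the forecaster could see: the structures, the bonds that change, the level and the medium. What it could see nowhere: any number from the calculation.

Partner A is `N[OH:3]`, which bears O3 and H3, and partner B is `[H]/N=[CH:2]\[CH:9]=N/[H]`, which bears C2 and C9. In partner B, C2 and C9 are joined to each other, and each carries a doubly bonded nitrogen. In partner A, O3 carries H3 and a nitrogen. The step forms O3-C2 and H3-C9 and breaks O3-H3 and C9-C2, with the reacting atoms in a ring of four atoms at the transition state. What comes out is `[CH2:9]=N`, which holds C9 and H3, and `[H]/N=[CH:2]\[O:3]N`, which holds C2 and O3.

The forecaster pictured one motion across that ring. It expected all four reacting atoms to be held tightly together. It reasoned that a four-membered array would suffer from poor orbital overlap. It reasoned that H3 would have to bridge C9 and O3 while a lone pair of O3 was already reaching for C2. The forecaster argued that the breaking C9-C2 bond would be a full sigma bond inside a conjugated unit, and that this delocalization would be lost on the way. The forecaster judged that the bonds made and broken would roughly balance, and that the lost conjugation would push the step somewhat uphill. From this exchange of bonds it guessed a value for the barrier. The forecaster reasoned that a somewhat uphill step with a carbon-carbon bond hard to stretch should have a late transition state. It also guessed the lengths that O3-C2 and C9-C2 should have there.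

On to the calculation. The path has a single stage. Before any energy, the convention: unless something else is named, an energy here is an electronic energy at ωB97M-V/def2-TZVP on geometries from B3LYP-D3(BJ)/def2-SVP in the gas phase, and a barrier is counted from the complex of the two partners.

How high is the climb? The barrier in electronic energy above the complex of the two partners in the gas phase, always with the saddle point and the minima on both sides as optimised at B3LYP-D3(BJ)/def2-SVP, comes to 80.7 kcal/mol at B3LYP-D3(BJ)/def2-SVP, 87.2 kcal/mol at M06-2X/def2-TZVP and 87.2 kcal/mol at ωB97M-V/def2-TZVP. The blind forecast of 62.0 kcal/mol for the barrier in electronic energy above the complex of the two partners at ωB97M-V/def2-TZVP//B3LYP-D3(BJ)/def2-SVP in the gas phase lies 25.2 kcal/mol under the calculated value. For the balance of the step, the calculation has a reaction energy in electronic energy between the minima at the two ends of the path at ωB97M-V/def2-TZVP//B3LYP-D3(BJ)/def2-SVP in the gas phase that comes to -0.2 kcal/mol.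

Next, the ring itself. Take the new bond to C2, where the optimised transition state has an O3-C2 distance of 1.80 Å at the transition state. The forecast of 1.85 Å for O3-C2 is 0.05 Å longer than the calculated value and counts as a hit.

Partner B enters with a C9-C2 distance of 1.50 Å at the reactant end of the path, and the transition state has a C9-C2 distance of 2.07 Å at the transition state. The forecast of 2.05 Å for C9-C2 is 0.02 Å shorter than the calculated value and counts as a hit.

The moving hydrogen is next. O3 holds H3 with an O3-H3 distance of 0.97 Å at the reactant end of the path, and the transition state has an O3-H3 distance of 1.22 Å at the transition state. On the carbon side, the transition state has an H3-C9 distance of 1.38 Å, and the path closes with an H3-C9 distance of 1.11 Å at the product end of the path.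

The orbitals of the two partners come next. Partner A has the HOMO of partner A at -6.8 eV at B3LYP-D3(BJ)/def2-SVP and the LUMO of partner A at 1.6 eV at B3LYP-D3(BJ)/def2-SVP. Partner B has the HOMO of partner B at -7.5 eV at B3LYP-D3(BJ)/def2-SVP and the LUMO of partner B at -2.2 eV at B3LYP-D3(BJ)/def2-SVP. Set across the two partners, the gap from the HOMO of partner B to the LUMO of partner A at B3LYP-D3(BJ)/def2-SVP, 9.1 eV, is larger than the gap from the HOMO of partner A to the LUMO of partner B at B3LYP-D3(BJ)/def2-SVP, 4.6 eV.

For everything on electrons and bonds from here on, the charges are IAO charges and the bond orders are of Wiberg's kind, in the IAO basis, at B3LYP-D3(BJ)/def2-SVP. Charge between the partners is the first thing to check. Partner A has given up 0.07 e of charge at the transition state, and partner B has taken up 0.07 e of charge at the transition state. C9 carries 0.02 e on C9 at the reactant end of the path, and the transition state puts -0.17 e on C9 at the transition state there. C2 starts out with 0.03 e on C2 at the reactant end of the path, and the transition state has 0.14 e on C2 at the transition state.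

Then the bond orders of the four reacting bonds. The bond order of O3-C2 at the transition state, 0.49, is larger than that of H3-C9, 0.39. The bond order of O3-H3 at the transition state, 0.40, and that of C9-C2, 0.36, are about the same.

How far has each bond come? H3-C9 has covered 42% of the way to its product bond order at the transition state, and O3-C2 has covered 45% of the way to its product bond order. O3-C2 and H3-C9 are about equally far along at the transition state. On the breaking side, O3-H3 has covered 54% of the way to its product bond order at the transition state, and C9-C2 has covered 65% of the way to its product bond order. At the transition state, O3-C2 is less advanced than C9-C2, and at the transition state, C9-C2 is further along than H3-C9. Over the whole ring, the four forming and breaking bonds have made 51% of their change in bond order on average at the transition state. The same ring has a synchronicity of 0.90 at the transition state.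

On the look of the transition state, the blind forecast that the transition state would be late does not hold: this is a central transition state.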